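`CC(=O)[N:6]=[S@@:1](C1CCC1)[CH2:5][C:4](C)=[CH2:9]`

An acetyl group sits on N6 and a cyclobutyl group on S1 in the structures of this step: `CC(=O)[N:6]=[S@@:1](C1CCC1)[CH2:5][C:4](C)=[CH2:9]>>CC(=O)[N:6]([CH2:9][C:4](C)=[CH2:5])[S:1]C1CCC1`. As drawn, from left to right, this step is a [2,3] rearrangement of an allyl sulfilimine to an N-allyl sulfenamide. In the reactant, N6 is joined to the acetyl carbon and to S1, and the sulfur-nitrogen bond is drawn double. S1 also holds C5, a methylene carbon, and is drawn as a stereocentre. C5 is joined to C4, which bears a methyl group and a double bond to the terminal methylene carbon C9. Counted from S1, C9 is the third carbon of this allyl chain. C9-N6 forms and C5-S1 breaks. C4-C5 rises to a double bond, and C9-C4 drops to a single bond. The sulfur-nitrogen bond is drawn single in the product. There N6 has three neighbours: the acetyl carbon, S1 and C9. S1 has two neighbours, N6 and the cyclobutyl carbon, and is drawn with no stereocentre. C5 is now the terminal methylene carbon. As its zero a barrier has the reactant at its lowest located minimum; the structures are the gas-phase ones throughout, and a solvent model is laid on them in single-point calculations; the barriers told here are electronic energies, all at B3LYP-D3(BJ)/def2-SVP. For this step a barrier of 16.6 kcal/mol in a conductor-like polarizable continuum model of acetonitrile stands beside one of 16.0 kcal/mol in the SMD (solvation model based on density) continuum model of acetonitrile; the shift with the change of model is -0.6 kcal/mol. With 70 steps of this class counted, eight of ten shifts lie from -0.8 kcal/mol to -0.4 kcal/mol, around a median of -0.7 kcal/mol; this step belongs to those counted and lies within that span. Turning to a further step of this class, its barrier in the conductor-like model of acetonitrile less 0.7 kcal/mol stands for the one in the SMD model of acetonitrile, the margin being 0.3 kcal/mol (so far does the span reach from its median); the margin speaks of the shift alone and leaves open whether either model is right. This step's barrier by the rule is 16.6 kcal/mol less 0.7 kcal/mol, which is 15.9 kcal/mol; the barrier computed in the SMD model of acetonitrile is 16.0 kcal/mol, so that 0.1 kcal/mol lies between the two, inside the margin; with nothing taken off the gap would be 0.6 kcal/mol. On the same geometries the more reliable ωB97M-V/def2-TZVP puts this step's gas-phase barrier 11.4 kcal/mol higher than B3LYP-D3(BJ)/def2-SVP does.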